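`COCc1cccc[c:2]1-[c:8]1[n:3][o:6][c:5](=O)[o:4]1>>COCc1cccc[c:2]1[N:3]=[C:8]=[O:4].O=[C:5]=[O:6]`

`O=[c:5]1[o:6][n:3][c:8](-[c:2]2ccccc2Br)[o:4]1>>O=[C:5]=[O:6].Brc1cccc[c:2]1[N:3]=[C:8]=[O:4]`

The two reactions drawn here belong to one class: read from left to right, each is a loss of carbon dioxide from a dioxazolone to an isocyanate (the Lossen type).

The two reactants differ in a single group: the methoxymethyl member carries a methoxymethyl group where the bromo member carries a bromine atom. Each reactant is a benzene ring joined by a carbon-carbon bond to a five-membered heterocycle. In that heterocycle C8 is bonded to N3 and O4, N3 to O6, O6 to C5 and C5 to O4, and C5 also bears an exocyclic carbonyl oxygen. C2 is the benzene carbon attached to C8. The changed group stands on the benzene carbon next to C2, ortho to the heterocycle, and so lies next to an atom whose bonds change. In the methoxymethyl member a methylene carbon links that ring position to the methoxy oxygen; in the bromo member the bromine is bonded directly to it. In both reactions C2-N3 forms, while C2-C8, N3-O6 and C5-O4 break. C8-O4 rises to a double bond, and O6-C5 rises to a double bond. The heterocycle thereby comes apart into two products. One keeps the benzene ring, with N3 now on C2 and bonded to C8, which carries O4: an isocyanate that retains the changed group next to C2. The other is carbon dioxide, built from C5, O6 and the exocyclic oxygen.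

The numbers compared are electronic energies in the gas phase; gaps of 1.0 kcal/mol or less are left uncalled; each structure is the one optimised at B3LYP-D3(BJ)/def2-SVP, whatever the level of its energy; both members' barriers are counted from the reactant at its lowest located minimum. The methoxymethyl member's barrier stands at 43.3 kcal/mol and the bromo member's at 39.2 kcal/mol at B3LYP/def2-SVP; the bromo member's is the lower by 4.1 kcal/mol. For the methoxymethyl member the barrier at B3LYP-D3(BJ)/def2-SVP is 41.5 kcal/mol, for the bromo member it is 38.8 kcal/mol: the two lie 2.7 kcal/mol apart, and the bromo member has the lower barrier. From B3LYP/def2-SVP to B3LYP-D3(BJ)/def2-SVP the methoxymethyl member's barrier moves by -1.8 kcal/mol and the bromo member's by -0.4 kcal/mol; the bromo member's barrier less the methoxymethyl member's makes a gap of -4.1 kcal/mol before the change and of -2.7 kcal/mol after, a move of 1.4 kcal/mol. Over 269 counted pairs, made of 190 reactions of this class, the sizes of the moves have these medians: 0.3 kcal/mol for a barrier, 0.1 kcal/mol for a gap; for eight of ten gaps the move is 0.2 kcal/mol or less; counted over the 61 pairs whose gap is called at B3LYP/def2-SVP: the same order at B3LYP-D3(BJ)/def2-SVP in 48, the other order in none, too close to call in 13; the count holds this pair too. Should a further pair of this class come up, the gap at B3LYP/def2-SVP stands for the gap at B3LYP-D3(BJ)/def2-SVP, give or take 0.2 kcal/mol in eight cases of ten; a barrier by itself moves by 0.3 kcal/mol in the median, at least twice as far as a gap (0.1 kcal/mol); the 0.2 kcal/mol comes from the spread of the gaps' moves and holds nothing of the error of either level. This pair's own move of the gap, 1.4 kcal/mol, lies beyond the 0.2 kcal/mol of eight in ten; the pair's order holds: the bromo member has the lower barrier at B3LYP/def2-SVP and at B3LYP-D3(BJ)/def2-SVP.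

How often such an estimate holds was counted on some computed cases of the class; for further cases it may hold less often.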